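`[CH2:6]=[O+:3][O-:8].C[C:7](c1ccccc1)=[CH2:1]>>C[C:7]1(c2ccccc2)[CH2:6][O:3][O:8][CH2:1]1`

`[CH2:6]=[O+:3][O-:8].CC(C)[C:7](C)=[CH2:1]>>CC(C)[C:7]1(C)[CH2:6][O:3][O:8][CH2:1]1`

The two reactions shown share their class: either one, taken from left to right as drawn, is a 1,3-dipolar cycloaddition of a carbonyl oxide to an alkene.

The phenyl member and the isopropyl member have the same carbonyl oxide on the left-hand side: the methylene carbon C6 is doubly bonded to the central oxygen O3, which carries the formal positive charge, and O3 is bonded to the terminal oxygen O8, which carries the formal negative charge. The partner in each is an alkene whose methylene end C1 is doubly bonded to C7, and C7 bears a methyl group. The right-hand side of each reaction is one molecule built on a five-membered ring of three carbon atoms and two adjacent oxygen atoms, and it carries no formal charges. The new bonds on the right-hand side are C6-C7 and O8-C1. C6-O3 drops to a single bond, and C7-C1 drops to a single bond. The one group that is changed is the other substituent on C7: a phenyl group in the phenyl member and an isopropyl group in the isopropyl member. On the left-hand side this group sits directly on C7, an alkene carbon whose bonds change. On the right-hand side it sits on the same atom, now a ring carbon bonded to C6 and C1.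

Neither kind of energy has structures of its own: structures and harmonic frequencies are those of B3LYP-D3(BJ)/def2-SVP; neither the level nor the medium changes: each number is a reaction energy at B3LYP-D3(BJ)/def2-SVP in the gas phase; a reaction energy is, for both members, the difference between the separate, relaxed molecules of the two sides, left-hand side subtracted from right-hand side; lower means further towards the negative; at 1.0 kcal/mol or less apart, two reaction energies are too close to call; free energy is meant at 298.15 K, with each molecule as an ideal gas at 1 atm; two molecules end as one in both reactions: translation and rotation are given up for vibration, a loss of entropy that the free energy counts and the electronic energy does not. The reaction energies in electronic energy are -63.3 kcal/mol (the phenyl member) and -64.3 kcal/mol (the isopropyl member): a difference of 1.0 kcal/mol, too close to call. For the reaction energy in free energy the calculation returns -44.6 kcal/mol for the phenyl member and -45.8 kcal/mol for the isopropyl member, so that the isopropyl member lies 1.2 kcal/mol lower. On paper, the isopropyl member's reaction forwards and the phenyl member's backwards add up to an exchange, whose energy is the isopropyl member's reaction energy less the phenyl member's. The phenyl member's reaction energy shifts by +18.7 kcal/mol between electronic energy and free energy; the isopropyl member's shifts by +18.5 kcal/mol; with its sign, the difference is -1.0 kcal/mol before and -1.2 kcal/mol after the change, 0.2 kcal/mol apart. For 196 counted pairs from 175 reactions of the class, signs aside, the median is 17.9 kcal/mol for a reaction energy's shift and 0.4 kcal/mol for a difference's change, and 0.8 kcal/mol bounds the change in eight pairs out of ten; 136 pairs can be ranked in electronic energy, and in free energy the ranking is unchanged in 121, reversed in none and lost, as too close, in 15; the pairs counted for the class include this pair. Given a further pair from this class, estimate the difference in free energy by the one in electronic energy; eight times out of ten the two lie within 0.8 kcal/mol; in 121 of the 136 ranked pairs the lower member stays the same; one reaction energy alone shifts by 17.9 kcal/mol in the median, at least double the 0.4 kcal/mol of a difference; the 0.8 kcal/mol reflects how the differences scatter, not how accurate the harmonic treatment is. In this pair the difference changes by 0.2 kcal/mol, within the rule's 0.8 kcal/mol; the call is too close in electronic energy; in free energy the lower reaction energy belongs to the isopropyl member.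

How often such an estimate holds was counted on some computed cases of the class; for further cases it may hold less often.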